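`C=CC[N+:6](=[CH2:2])[O-:7].C[C:5]#[CH:1]`

An allyl group sits on N6 of `C=CC[N+:6](=[CH2:2])[O-:7]`. This nitrogen, formally positive, also carries the methylene end C2 through a double bond and O7, formally negative, through a single bond. The second molecule, `[CH:1]#[C:5]C`, has a methyl group on C5 and one hydrogen on C1, with a triple bond between these two carbons. With its reacting atoms labelled, the whole step is `C=CC[N+:6](=[CH2:2])[O-:7].C[C:5]#[CH:1]>>C=CC[N:6]1[CH2:2][CH:1]=[C:5](C)[O:7]1`. As drawn, from left to right, this step is a 1,3-dipolar cycloaddition of a nitrone to an alkyne.

Two bonds form in this step, and each joins one molecule to the other. C2-C1 forms between the methylene end of the nitrone and the alkyne carbon that bears the hydrogen. O7-C5 forms between the nitrone oxygen and the alkyne carbon that bears the methyl group. The two ends of the alkyne are not alike, and the drawing gives one orientation: oxygen goes to the methyl-bearing carbon, and the methylene carbon goes to the hydrogen-bearing one. C2-N6 drops to a single bond, and C1-C5 drops to a double bond. The carbon-carbon double bond of the allyl group is drawn alike on both sides of the arrow and carries no label. No atom leaves, and `C=CC[N:6]1[CH2:2][CH:1]=[C:5](C)[O:7]1` holds every atom of both molecules. The new ring has five atoms: N6, C2, C1, C5 and O7. In it, N6 bears the allyl group and no formal charge, C2 is a ring methylene, C1 has its hydrogen, C5 has its methyl group, and O7 links N6 to C5, also without a formal charge.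

Electronic energies in the gas phase, barriers from the separated molecules; both levels on geometries from B3LYP-D3(BJ)/def2-SVP. This step's barrier is 7.7 kcal/mol at B3LYP-D3(BJ)/def2-SVP and 11.8 kcal/mol at B3LYP-D3(BJ)/def2-TZVP: it moves by +4.1 kcal/mol. Over 194 steps of the class, computed alike, that change has a median of +4.6 kcal/mol; its middle eight tenths run from +3.8 kcal/mol to +5.4 kcal/mol: this step lies inside that span. The barrier at B3LYP-D3(BJ)/def2-SVP with the class's median added came within 0.8 kcal/mol of the barrier at B3LYP-D3(BJ)/def2-TZVP in eight of ten or more of these steps: allow for as much on a next step of the class. For this step the sum is 12.3 kcal/mol and the barrier at B3LYP-D3(BJ)/def2-TZVP 11.8 kcal/mol: 0.5 kcal/mol apart, within the allowance.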